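`Cl/[CH:2]=[CH:6]/[CH:3]=[CH2:9].O=C/[CH:7]=[CH:8]/C(F)(F)F`

Start with the ring in which the bonds change: at the saddle point the reacting atoms C2, C6, C3, C9, C8 and C7 form a ring of six atoms, in an endo arrangement with the diene s-cis. The diene is `Cl/[CH:2]=[CH:6]/[CH:3]=[CH2:9]`, with the chlorine on C2. Its partner is `O=C/[CH:7]=[CH:8]/C(F)(F)F`, where C7 bears the aldehyde group and C8 bears the trifluoromethyl group. What has to happen? C9-C8 forms and C2-C7 forms. C9-C3, C6-C2 and C8-C7 each drop to a single bond, while C3-C6 rises to a double bond. You end with `O=C[C@@H]1[C@H](Cl)C=CC[C@H]1C(F)(F)F`, a cyclohexene.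

Every structure along this step was optimised at B3LYP-D3(BJ)/def2-SVP; each of the other levels is a single point on those structures. Two questions are open for you. How far does the barrier differ when you go to another level? And what is the share of the dispersion term?

You need a convention before any energy: barriers are counted from the separated molecules; unless something else is named they are given in electronic energy, in the gas phase, at B3LYP-D3(BJ)/def2-SVP.

Take the dispersion term to begin with. Here at B3LYP-D3(BJ)/def2-SVP, in electronic energy, the D3(BJ) dispersion term lowers the barrier, counted from the separated molecules, by 11.5 kcal/mol.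

Now keep the method and exchange the basis set. What does that do? As computed, in electronic energy in the gas phase, the change from B3LYP-D3(BJ)/def2-SVP to B3LYP-D3(BJ)/6-31G(d)//B3LYP-D3(BJ)/def2-SVP moves the barrier, counted from the separated molecules, by 0.5 kcal/mol, which counts as about the same.

Next in line is another method with that second basis set, and in electronic energy in the gas phase, the change from B3LYP-D3(BJ)/def2-SVP to M06-2X/6-31G(d)//B3LYP-D3(BJ)/def2-SVP raises the barrier, counted from the separated molecules, by 2.7 kcal/mol.

Two range-separated levels remain. For one of them, in electronic energy in the gas phase, the change from B3LYP-D3(BJ)/def2-SVP to ωB97X-D/def2-SVP//B3LYP-D3(BJ)/def2-SVP raises the barrier, counted from the separated molecules, by 4.5 kcal/mol. For the other, in electronic energy in the gas phase, the change from B3LYP-D3(BJ)/def2-SVP to ωB97M-V/def2-TZVP//B3LYP-D3(BJ)/def2-SVP raises the barrier, counted from the separated molecules, by 8.1 kcal/mol.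

Now for the barriers themselves. How high is the saddle point at each level? Read them as one line: the barrier in electronic energy above the separated molecules in the gas phase, always with the saddle point and the minima on both sides as optimised at B3LYP-D3(BJ)/def2-SVP, comes to 5.2 kcal/mol at B3LYP-D3(BJ)/def2-SVP, 16.7 kcal/mol at B3LYP/def2-SVP, 5.7 kcal/mol at B3LYP-D3(BJ)/6-31G(d), 7.8 kcal/mol at M06-2X/6-31G(d), 13.3 kcal/mol at ωB97M-V/def2-TZVP and 9.7 kcal/mol at ωB97X-D/def2-SVP.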